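A forecaster working from the structures alone had the atoms, their connections, the bonds that change, the level and the medium; it had no energy, no length and no bond order from the calculation. The reaction as drawn is `Cl[C:6]#[N+:9][N-:8]c1ccccc1.N#CC[CH:5]=[CH2:2]>>N#CC[C@H:5]1[C:6](Cl)=[N:9][N:8](c2ccccc2)[CH2:2]1`. As drawn, from left to right, this step is a 1,3-dipolar cycloaddition of a nitrile imine to an alkene. Partner A is `Cl[C:6]#[N+:9][N-:8]c1ccccc1`, which bears C6, N8 and N9, and partner B is `[CH2:2]=[CH:5]CC#N`, which bears C2 and C5.

In partner A, C6 carries the chlorine atom and is joined to N9, and N9 is joined to N8, which carries the phenyl group. N9 bears the formal positive charge and N8 the formal negative charge. In partner B, C5 and C2 are the two alkene carbons: C5 carries the cyanomethyl group, and C2 is a methylene end. Two bonds form, C6-C5 and N8-C2, while C5-C2 drops to a single bond and C6-N9 drops from a triple to a double bond. C6 ends up bonded to chlorine, N9 and C5, while N8 ends up bonded to N9, C2 and the phenyl group. Read around the ring, the atoms are C6, N9, N8, C2 and C5. The drawn product is a five-membered ring that keeps one carbon-nitrogen double bond, and the cyano group stays outside that ring.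

The forecaster judged partner A to be a reactive dipole whose orbital energies should be lowered by the chlorine. The forecaster judged partner B to be essentially unactivated because a methylene should insulate its cyano group. It expected a barrier that would not be very low. The forecaster reasoned that the chlorine-bearing carbon C6 should be electrophilic, and it expected C6-C5 to be the shorter of the two forming bonds. The forecaster also reasoned that a strongly exothermic step forming two strong new bonds should have an early transition state.

The geometry of the saddle point is the place to begin, with the two forming bonds taken one at a time. In the optimised structure, the new carbon-carbon contact appears as C6-C5 at 2.37 Å at the transition state. The forecast of 2.20 Å for C6-C5 was 0.17 Å too short. The new carbon-nitrogen contact appears as N8-C2 at 2.49 Å. The forecast of 2.42 Å for N8-C2 was 0.07 Å too short, which counts as a hit. The finished ring has C6-C5 at 1.52 Å at the product end of the path and N8-C2 at 1.47 Å.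

How far have the bonds come at the saddle point? The bond orders are of Wiberg's kind, in the IAO basis, at B3LYP-D3(BJ)/def2-SVP. The forming bonds stand as C6-C5 with a bond order of 0.21 at the transition state and N8-C2 with a bond order of 0.17. In the same structure, the two bonds of the old skeleton appear as C5-C2 with a bond order of 1.74 and N9-N8 with a bond order of 1.44. C6-C5 has covered 21% of the way to its product bond order, and N8-C2 has covered 18% of the way to its product bond order. The two forming bonds have made 19% of their change in bond order on average. The blind forecast that the transition state would be early holds: this is an early transition state. The path runs in one stage.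

The frontier orbitals of the separate partners come next. The calculation places the HOMO of partner A at -6.1 eV at B3LYP-D3(BJ)/def2-SVP and the LUMO of partner A at -2.4 eV at B3LYP-D3(BJ)/def2-SVP. Beside these stand the HOMO of partner B at -7.7 eV at B3LYP-D3(BJ)/def2-SVP and the LUMO of partner B at -0.2 eV at B3LYP-D3(BJ)/def2-SVP. The gap from the HOMO of partner A to the LUMO of partner B at B3LYP-D3(BJ)/def2-SVP, 5.9 eV, is larger than the gap from the HOMO of partner B to the LUMO of partner A at B3LYP-D3(BJ)/def2-SVP, 5.3 eV.

Energy is the remaining question. Barriers are counted from the separated molecules; unless something else is named they are given in electronic energy, in the gas phase, at ωB97M-V/def2-TZVP//B3LYP-D3(BJ)/def2-SVP. Reaching the saddle-point geometry has a price for each partner: the electronic distortion energy of partner A at B3LYP-D3(BJ)/def2-SVP in the gas phase, 7.4 kcal/mol, is larger than that of partner B, 3.2 kcal/mol. Opposite that price stands an electronic interaction energy of -12.8 kcal/mol between the two distorted partners at the transition state at B3LYP-D3(BJ)/def2-SVP in the gas phase. For the whole step, the computed balance is a -75.9 kcal/mol reaction energy in electronic energy between the separate, relaxed molecules of the two sides at ωB97M-V/def2-TZVP//B3LYP-D3(BJ)/def2-SVP in the gas phase. What remains is the climb itself, which comes out as a 2.3 kcal/mol barrier in electronic energy above the separated molecules at ωB97M-V/def2-TZVP//B3LYP-D3(BJ)/def2-SVP in the gas phase. The blind forecast of 13.0 kcal/mol for the barrier in electronic energy above the separated molecules at ωB97M-V/def2-TZVP//B3LYP-D3(BJ)/def2-SVP in the gas phase was 10.7 kcal/mol too high.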